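How far does the barrier of `C(C[CH:1]=[CH2:8])C/[CH:9]=[CH:5]/[CH:7]=[CH:6]/C1CC1>>C1C[C@@H:1]2[CH2:8][C@@H:6](C3CC3)[CH:7]=[CH:5][C@H:9]2C1` differ from one level of theory to the next?

Let us begin with the bonds. C9-C1 and C6-C8 are the two bonds that form, and the drawing shows no bond breaking outright. C9-C5 drops to a single bond, C7-C6 drops to a single bond and C1-C8 drops to a single bond, while C5-C7 rises to a double bond. In the reactant, a chain of three methylene groups ties C1 to C9. The two conjugated double bonds run from C9 to C6, and C6 carries the cyclopropyl group. The product holds a five-membered ring fused to a six-membered ring, and the cyclopropyl group sits on the six-membered ring. As drawn, from left to right, this step is an intramolecular Diels-Alder reaction.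

Your question needs a point of reference. Here the level is B3LYP-D3(BJ)/def2-SVP in the gas phase, energies are told in electronic energy and a barrier is measured from the reactant at its lowest located minimum, save where something else is named. The saddle point and the minima on both sides were optimised at B3LYP-D3(BJ)/def2-SVP, and the saddle point has a trans ring fusion. Every other level in this answer is a single point on those same structures.

That leaves three open questions. What shift comes with B3LYP/6-31G(d)? What shift comes with B3LYP-D3(BJ)/def2-TZVP, where the functional keeps its name and the basis set differs? And what shift comes with PBE0-D3(BJ)/def2-TZVP, where the functional differs as well?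

Take them in that order, shifts first. Going from B3LYP-D3(BJ)/def2-SVP to B3LYP/6-31G(d)//B3LYP-D3(BJ)/def2-SVP, in electronic energy in the gas phase, raises the barrier, counted from the reactant at its lowest located minimum, by 7.4 kcal/mol. Now for the change of basis set within the same functional. Going from B3LYP-D3(BJ)/def2-SVP to B3LYP-D3(BJ)/def2-TZVP//B3LYP-D3(BJ)/def2-SVP, in electronic energy in the gas phase, raises the barrier, counted from the reactant at its lowest located minimum, by 3.0 kcal/mol. The third level brings in the other functional. Going from B3LYP-D3(BJ)/def2-SVP to PBE0-D3(BJ)/def2-TZVP//B3LYP-D3(BJ)/def2-SVP, in electronic energy in the gas phase, moves the barrier, counted from the reactant at its lowest located minimum, by 0.5 kcal/mol: the two values count as about the same.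

With the shifts in hand, we can turn to the barriers themselves. Keeping the structures of the saddle point and of the minima on both sides as B3LYP-D3(BJ)/def2-SVP gave them, the barrier in electronic energy above the reactant at its lowest located minimum in the gas phase is 24.7 kcal/mol at B3LYP-D3(BJ)/def2-SVP, 32.1 kcal/mol at B3LYP/6-31G(d), 27.7 kcal/mol at B3LYP-D3(BJ)/def2-TZVP and 24.2 kcal/mol at PBE0-D3(BJ)/def2-TZVP.

The same structures also give the energy of the whole step, from the open chain to the two fused rings. Our reference here is a -28.5 kcal/mol reaction energy at B3LYP-D3(BJ)/def2-SVP in the gas phase, in electronic energy, between the reactant and the product, each at its lowest located minimum. Beside it stands a -22.1 kcal/mol reaction energy at B3LYP/6-31G(d)//B3LYP-D3(BJ)/def2-SVP in the gas phase, in electronic energy, between the reactant and the product, each at its lowest located minimum. The next entry is a -22.2 kcal/mol reaction energy at B3LYP-D3(BJ)/def2-TZVP//B3LYP-D3(BJ)/def2-SVP in the gas phase, in electronic energy, between the reactant and the product, each at its lowest located minimum. The remaining entry is a -34.1 kcal/mol reaction energy at PBE0-D3(BJ)/def2-TZVP//B3LYP-D3(BJ)/def2-SVP in the gas phase, in electronic energy, between the reactant and the product, each at its lowest located minimum.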